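How much does the calculated barrier of this ring opening depend on the kind of calculation, and what do I allow for on the next step of its class?

Let us begin with the groups, just as the drawing gives them. A fluorophenyl group, with its fluorine on the ring carbon next to the point of attachment, sits on one carbon of a carbon-carbon double bond, and that double bond lies inside a four-membered ring. The step as drawn runs `Fc1ccccc1[C:8]1=[CH:2][CH2:5][CH2:1]1>>Fc1ccccc1[C:8]([CH:2]=[CH2:5])=[CH2:1]`. As drawn, from left to right, this step is an electrocyclic ring opening of a cyclobutene.

Now take the labelled atoms of the reactant, `Fc1ccccc1[C:8]1=[CH:2][CH2:5][CH2:1]1`, one at a time. C8 is the ring carbon that bears the fluorophenyl group, and it carries no hydrogen. C2 is its partner in the ring double bond and carries one hydrogen. C5 and C1 are the two methylene carbons of the ring, each with two hydrogens: C5 is bonded to C2, C1 is bonded to C8, and the single bond C5-C1 joins them. The four-membered ring holds four carbons and no other atom. The fluorine and the aromatic ring stand outside it and carry no labels, and none of their bonds changes.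

Four bonds between these labelled atoms change. C5-C1 breaks. C5-C2 rises to a double bond, C8-C1 rises to a double bond, and C2-C8 drops to a single bond. Every hydrogen stays on its carbon.

What is new in the product, `[CH2:5]=[CH:2][C:8](=[CH2:1])c1ccccc1F`, is an open chain of four carbons: a diene with the double bonds C8-C1 and C5-C2, linked by the single bond C2-C8, with C1 and C5 as methylene ends.

Both barriers are electronic energies in the gas phase, counted from the reactant at its lowest located minimum, on geometries from B3LYP-D3(BJ)/def2-SVP. This step's barrier is 37.0 kcal/mol at B3LYP-D3(BJ)/def2-SVP and 34.8 kcal/mol at B3LYP-D3(BJ)/def2-TZVP: it moves by -2.2 kcal/mol. For that change the class's median is -2.1 kcal/mol over 208 steps computed alike; eight of ten lie between -2.4 kcal/mol and -1.6 kcal/mol; this step lies inside that span. What to allow for on a next step of this class computed alike: 0.5 kcal/mol around the barrier at B3LYP-D3(BJ)/def2-SVP with the class's median added, as in eight of ten or more of these steps. This step's own sum, 34.9 kcal/mol, misses its barrier at B3LYP-D3(BJ)/def2-TZVP by 0.1 kcal/mol: within the allowance.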